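The drawing comes first: `Nc1ncnc2c1ncn2[C@@H]1O[C@H](CO)[C@@](O)([CH:1]=[CH2:9])[C@H]1O.C1CCC([C:8]#[N+:7][O-:3])CC1>>Nc1ncnc2c1ncn2[C@@H]1O[C@H](CO)[C@@](O)([C@@H:1]2[CH2:9][C:8](C3CCCCC3)=[N:7][O:3]2)[C@H]1O`

The forecaster reasoned at first sight that both new bonds should form in one step, though at different paces. The forecaster had the structures, the bonds that change, the method and the questions, and no number.

In kind, the step is a cycloaddition of a nitrile oxide to a terminal alkene.

In the reactants, C1 and C9 are the two carbons of the vinyl group on the sugar ring. C8 is the nitrile oxide carbon that bears the cyclohexyl ring, and it is joined to N7, which is joined to O3. C9-C8 forms and C1-O3 forms. The product carries a new five-membered ring.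

The forecaster reasoned that the open terminal carbon C9 should bond readily to C8. It expected O3 to have the harder approach, to a C1 beside the fully substituted ring carbon that bears a hydroxyl group. It thought orbital coefficients and the room around each atom should both favour this orientation. The forecaster therefore expected C9-C8 to be the shorter of the two forming bonds at the saddle point. It thought the tertiary carbinol centre might stretch C1-O3 slightly. The forecaster mistook the cyclohexyl group, which is bonded directly to C8, for a remote one, and assumed that it would have little effect on the geometry.

On the barrier, the forecaster judged the alkene to be unactivated. It thought the allylic hydroxyl and the ring oxygen should make the alkene slightly electron-poor by induction, and it expected no special acceleration. It reasoned that nitrile oxides should react readily because bending the linear unit should cost relatively little and the reaction should be strongly exothermic. The forecaster pictured a contact between the nitrile oxide oxygen and a sugar hydroxyl or the amino group in the reactants. It expected part of that contact to be lost at the transition state, and it reasoned that this loss should add to the barrier.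

Gas-phase electronic energy is meant, measured from the two partners' complex. The origin of energies and coordinates is OrbMol v2, which is a neural network potential. The potential imitates ωB97M-V/def2-TZVPD. A small network trained on related steps at the potential's target DFT level corrected both geometries and energies.

The energy balance of the step is a -42.4 kcal/mol reaction energy between the two end minima. Getting over the top costs an 18.4 kcal/mol barrier. The blind guess of 14.0 kcal/mol for the barrier was 4.4 kcal/mol too low. One conformer and arrangement of the partners was followed, and a lower one is not ruled out.

The new ring closes with C9-C8 of length 1.50 Å at the path's product end and C1-O3 at 1.44 Å at the path's product end.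

GFN2-xTB supplied the Wiberg bond orders and the charges. The existing bonds stand at C9-C1 with a bond order of 1.69 in the transition structure, C8-N7 with a bond order of 2.12 and N7-O3 with a bond order of 1.34. The forming bonds appear as C9-C8 with a bond order of 0.27 and C1-O3 with a bond order of 0.19.

Now the distances. The computed saddle point shows C9-C8 at 2.16 Å. The guess of 2.21 Å for C9-C8 proved 0.05 Å too long. The oxygen side of the forming ring has C1-O3 at 2.30 Å in the transition structure. The guess of 2.42 Å for C1-O3 lay 0.12 Å too long. The drawing leaves out a hydrogen bond from a hydroxyl hydrogen to O3, present at all three points.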